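What the forecaster could see was the structures, the bonds that change, the level and the medium; what it could not see was any number of the calculation. The step in front of it was this one: `C[C@:3]12[C@@H](C3CC3)[C@H]([N+](=O)[O-])[C@H:9]([N:4]=[N:7]1)[N:8]=[N:6]2>>C[C:3]1=[N:7][N:4]=[CH:9][C@@H]([N+](=O)[O-])[C@@H]1C1CC1.[N:8]#[N:6]`.

The step drawn here, read from left to right, is a retro-Diels-Alder loss of dinitrogen from the bicyclic adduct of an azine and an alkene.

What can be read off the drawing? The reactant `C[C@:3]12[N:7]=[N:4][C@H:9]([N:8]=[N:6]1)[C@@H]([N+](=O)[O-])[C@@H]2C1CC1` is a bicyclic frame with two bridgeheads, C3 and C9. C3 carries a methyl group and C9 carries a hydrogen. Three bridges join these two carbons. One is the nitrogen pair N6 and N8, another is the nitrogen pair N7 and N4, and each pair is drawn with a double bond. The third bridge is made of two saturated carbons: the one next to C3 bears the cyclopropyl group, and the one next to C9 bears the nitro group.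

Which bonds have to go? Two bonds break, C3-N6 and N8-C9, and the pair N6 and N8 leaves as `N#N`. The other nitrogen bridge stays in the molecule. C3-N7 rises to a double bond, C9-N4 rises to a double bond, N4-N7 drops to a single bond, and the departing N6-N8 rises to a triple bond. What remains is `CC1=NN=C[C@@H]([N+](=O)[O-])[C@@H]1C1CC1`, a six-membered ring that keeps the methyl, nitro and cyclopropyl groups.

What should the transition state look like, and how high should it lie? The forecaster reasoned that the step would be strongly exothermic, so the transition state should sit early. Both breaking bonds should then be only modestly stretched at that point. The forecaster judged that a quaternary C3 should make C3-N6 slightly longer than N8-C9 on the tertiary C9. The forecaster expected a low barrier because a very stable diatomic would leave and the new ring would gain conjugation.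

How high is the climb in the calculation? Here the level is B3LYP-D3(BJ)/def2-TZVP//B3LYP-D3(BJ)/def2-SVP in the gas phase, energies are told in electronic energy with zero-point energy and a barrier is measured from the minimum at the reactant end of the path, save where something else is named. The climb comes out as a barrier of 6.0 kcal/mol in electronic energy with zero-point energy above the minimum at the reactant end of the path at B3LYP-D3(BJ)/def2-TZVP//B3LYP-D3(BJ)/def2-SVP in the gas phase. The blind forecast of 17.0 kcal/mol for the barrier in electronic energy with zero-point energy above the minimum at the reactant end of the path at B3LYP-D3(BJ)/def2-TZVP//B3LYP-D3(BJ)/def2-SVP in the gas phase turned out 11.0 kcal/mol too high. The whole step comes out with a reaction energy of -44.1 kcal/mol in electronic energy with zero-point energy between the minima at the two ends of the path at B3LYP-D3(BJ)/def2-TZVP//B3LYP-D3(BJ)/def2-SVP in the gas phase.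

How long are the two breaking bonds at the saddle point? The C3 bridgehead starts with C3-N6 measuring 1.48 Å at the reactant end of the path and arrives at C3-N6 measuring 1.81 Å at the transition state. The forecast of 2.18 Å for C3-N6 turned out 0.37 Å too long. The C9 bridgehead starts with N8-C9 measuring 1.48 Å at the reactant end of the path and arrives at N8-C9 measuring 1.80 Å at the transition state. The forecast of 2.12 Å for N8-C9 turned out 0.32 Å too long.

What motion carries the molecule across? Charges are IAO charges and bond orders are Wiberg bond orders in the IAO basis, at B3LYP-D3(BJ)/def2-SVP. The calculation finds a single imaginary frequency of 519i cm-1 at the saddle point. C3-N6 makes up 50% of the stretching of the two breaking bonds in the imaginary mode, and N8-C9 makes up 50% of the stretching of the two breaking bonds in the imaginary mode. Along the path the bonds change in one stage, and along the path C3-N6 and N8-C9 change together. The two breaking bonds have a synchronicity of 0.99 at the transition state.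

How far has each bond come at the top of the climb? The two breaking bonds carry a bond order of 0.56 for C3-N6 at the transition state and a bond order of 0.57 for N8-C9. In the ring that is forming, the computed structure has a bond order of 1.24 for C3-N7, a bond order of 1.27 for C9-N4 and a bond order of 1.57 for N4-N7. The departing nitrogens share a bond order of 2.34 for N6-N8. C3-N6 stands at 42% of its change in bond order, and N8-C9 stands at 41% of its change in bond order. The blind forecast that the transition state would be early does not hold: this is a central transition state.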